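The bonds to be made and broken are named by the labels of the reaction as drawn: `CC(=O)[C:3]#[N+:2][S-:6].c1csc([CH:9]=[O:7])c1>>CC(=O)[C:3]1=[N:2][S:6][O:7][C@@H:9]1c1cccs1`. The step drawn here, read from left to right, is a 1,3-dipolar cycloaddition of a nitrile sulfide to a carbonyl group. This way round is one of two ways in which these two partners could add; calculation alone does not settle which way such partners take in an experiment. On the left stand two molecules. The nitrile sulfide `CC(=O)[C:3]#[N+:2][S-:6]` is an open chain: C3 is triple-bonded to N2, N2 carries a formal positive charge, and the terminal S6 carries a formal negative charge. An acetyl group sits on C3. The partner `c1csc([CH:9]=[O:7])c1` is an aldehyde: its carbon C9 is double-bonded to O7 and bears one hydrogen and a thiophene ring, attached at the ring carbon next to the ring sulfur. On the right stands one molecule, `CC(=O)[C:3]1=[N:2][S:6][O:7][C@@H:9]1c1cccs1`, with a ring of five atoms in which nitrogen, sulfur and oxygen lie in an unbroken row. Two bonds are new there: C3-C9 forms between the nitrile carbon and the carbonyl carbon, and S6-O7 forms between the terminal sulfur and the carbonyl oxygen. No pair of atoms bonded on the left is parted on the right. C3-N2, triple on the left, is double on the right, and C9-O7 drops to a single bond. The formal charges on N2 and S6 are absent from the product as drawn. C9 is a stereocentre there, drawn with one defined configuration. Throughout this class two molecules become one; a single level serves throughout, B3LYP-D3(BJ)/def2-SVP in the gas phase, for geometries and harmonic frequencies too; a reaction energy here is the product side's energy less the reactant side's, taken between the separate, relaxed molecules of the two sides; each species counts as an ideal gas at 1 atm, 298.15 K. This step's reaction energy: -15.6 kcal/mol in electronic energy, -0.1 kcal/mol in free energy; the correction is +15.5 kcal/mol. By itself the entropy term is +13.5 kcal/mol: of two molecules' translation and rotation only one molecule's is left in the product; zero-point energy and thermal enthalpy make up the other +2.0 kcal/mol of the correction. Over all 22,021 computed steps in which two molecules become one, whatever their class, none larger than 28 non-hydrogen atoms, the corrections centre on a median of +18.1 kcal/mol, with four in five between +16.1 kcal/mol and +19.7 kcal/mol; for a step whose class is not counted, that gives: electronic reaction energy plus 18.1 kcal/mol, margin 2.0 kcal/mol. The margin is too narrow for some kinds of joining, though, whose correction is only about 15 kcal/mol. Counting this class alone, 63 steps give a median correction of +17.1 kcal/mol, four in five between +15.7 kcal/mol and +18.1 kcal/mol; this step's own correction lies under that range. With the class known, add 17.1 kcal/mol to a further step's electronic reaction energy to get the one in free energy, with a margin of 1.4 kcal/mol (how far that range reaches from its median); it is the correction's spread that the margin measures: how accurate the reaction energy is at this level is another matter. Worked on this step, the rule by the count of molecules gives 2.5 kcal/mol; computed: -0.1 kcal/mol; 2.6 kcal/mol apart, outside the count's margin of 2.0 kcal/mol. By the class's rule the estimate is -15.6 kcal/mol plus 17.1 kcal/mol, or 1.5 kcal/mol: a gap of 1.6 kcal/mol to the computed -0.1 kcal/mol, outside that rule's margin of 1.4 kcal/mol; on this step the class's rule is the closer of the two. For steps much like this one the more reliable ωB97M-V/def2-TZVP puts the electronic reaction energy about 12 kcal/mol lower than B3LYP-D3(BJ)/def2-SVP does, which would make it about -28 kcal/mol for this step.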